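Start with what the forecaster could see, and what not. It had the two drawn structures, the reactant `C=C[CH2:2][C:3](=[C:1]=N)[NH2:4]` and the product `[H]/N=[C:1](\[C-:3]=[NH2+:4])[CH2:2]C=C`, the list of bonds that change, and the method. It had no number of the calculation at all.

What do you read off the drawings yourself? C2 is the methylene carbon of the allyl group. In the reactant it is bonded to C3, the carbon that also carries the amino nitrogen N4. In the product it is bonded to C1, the neighbouring carbon that carries the imine nitrogen. C2-C3 breaks and C2-C1 forms. C1, C2 and C3 are the reacting atoms, so they make a ring of three atoms at the saddle point. The product is drawn with a formal negative charge on C3 and a formal positive charge on N4.

How did the reasoning go from there? The forecaster pictured C2 bridging C1 and C3 while it slides from one to the other. The forecaster judged the product, with its substituent-poor C3 propped up only by the amino nitrogen, to be the less stable end. It reasoned that the shift of a saturated carbon with its bonding pair should be costly in itself. It thought that the neighbouring alkene and the amino group would help somewhat, but that the barrier would stay high. The forecaster concluded that the transition state should look like the product. It expected C2 to stand closer to C1 than to C3, with the old bond stretched beyond a single bond.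

Now the calculation, geometry first. The old bond starts from a C2-C3 distance of 1.52 Å at the reactant end of the path, and the new one ends at a C2-C1 distance of 1.52 Å at the product end of the path. Where is C2 in between? The saddle point shows 1.97 Å for C2-C1 and 2.02 Å for C2-C3 at the transition state, and it carries a single imaginary frequency of 562i cm-1. As for the course of the path, the path has a single stage.

How far have the bonds changed there? A word on terms: by bond order is meant the Wiberg bond order in the IAO basis, by charge the IAO charge, at B3LYP-D3(BJ)/def2-SVP. The calculation gives a C2-C1 bond order of 0.40 at the transition state and a C2-C3 bond order of 0.37. Counted as progress, on average the two forming and breaking bonds stand at 52% of their change in bond order.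

Next you need energies, and a convention for them: the level is M06-2X/def2-TZVP//B3LYP-D3(BJ)/def2-SVP in the gas phase and the energies are given in electronic energy, unless something else is named; a barrier is counted from the minimum at the reactant end of the path. The calculation gives a barrier of 47.9 kcal/mol in electronic energy above the minimum at the reactant end of the path at M06-2X/def2-TZVP//B3LYP-D3(BJ)/def2-SVP in the gas phase. Across the path it gives a reaction energy of 17.7 kcal/mol in electronic energy between the minima at the two ends of the path at M06-2X/def2-TZVP//B3LYP-D3(BJ)/def2-SVP in the gas phase.

Take the verdicts one at a time. On the height of the climb, the blind forecast of 42.0 kcal/mol for the barrier in electronic energy above the minimum at the reactant end of the path at M06-2X/def2-TZVP//B3LYP-D3(BJ)/def2-SVP in the gas phase came out 5.9 kcal/mol too low. On the new bond, the blind forecast of 1.90 Å for C2-C1 at the transition state came out 0.07 Å too short, which counts as a hit. On the old bond, the forecast of 2.05 Å for C2-C3 came out 0.03 Å too long, which counts as a hit. On the look of the saddle point, the blind forecast that the transition state would be late does not hold: the transition state is central.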